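`CC[N+:1](=[CH2:9])[O-:2].CN(C)/[CH:6]=[CH:4]/C#N`

Five atoms make up the ring in which the bonds change: C9, N1 and O2 in one molecule, C4 and C6 in the other. As drawn, the reaction runs `CC[N+:1](=[CH2:9])[O-:2].CN(C)/[CH:6]=[CH:4]/C#N>>CC[N:1]1[CH2:9][C@H:4](C#N)[C@@H:6](N(C)C)[O:2]1`.

As drawn, from left to right, this step is a 1,3-dipolar cycloaddition of a nitrone to an alkene.

The molecule `[CH2:9]=[N+:1]([O-:2])CC` holds the chain of C9, N1 and O2. C9 is a methylene end, joined to N1 by a double bond. N1 bears an ethyl group and a formal positive charge, and O2 is a terminal oxygen with a formal negative charge. The molecule `CN(C)/[CH:6]=[CH:4]/C#N` holds a double bond between C6 and C4. C6 bears the dimethylamino group and C4 bears the cyano group, and these two groups are drawn trans across the double bond.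

The product `CC[N:1]1[CH2:9][C@H:4](C#N)[C@@H:6](N(C)C)[O:2]1` holds a ring of five atoms. In it, N1 stands between C9 and O2, C4 is bonded to C9 and C6, and C6 is bonded to O2. C4 and C6 are drawn there as stereocentres. Two bonds are made: C9-C4 forms and O2-C6 forms. C9-N1 drops to a single bond, and C4-C6 drops to a single bond.

Now to the path itself. What follows is electronic energy at B3LYP-D3(BJ)/def2-SVP in the gas phase, with each barrier counted from the complex of the two partners, wherever nothing else is named. By bond order is meant the Wiberg bond order in the IAO basis, by charge the IAO charge.

How far apart do C9 and C4 stand on the climb, and O2 and C6? Once 1% of the stretch of the path in which the bonds change lies behind, the electronic energy at B3LYP-D3(BJ)/def2-SVP in the gas phase has come to 11.0 kcal/mol above the complex of the two partners; C9-C4 measures 2.72 Å (bond order 0.05), O2-C6 measures 2.54 Å (0.06).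

Where does the transition state lie? The transition state lies at 49% of the stretch of the path in which the bonds change. The path has a single stage. The transition state has the exo shape, with the cyano group as the reference group.

How high is the barrier at that point? The calculation gives a 22.7 kcal/mol barrier at B3LYP-D3(BJ)/def2-SVP in the gas phase, in electronic energy, above the complex of the two partners. Beside it stands a 24.1 kcal/mol barrier at ωB97M-V/def2-TZVP//B3LYP-D3(BJ)/def2-SVP in the gas phase, in electronic energy, above the complex of the two partners.

How far have the two forming bonds come at the transition state? Early or late is judged here by the bond orders: on average the two forming bonds have come 42% of their way at the transition state (early under 40%, late over 60%), which makes it central; the place on the way, in per cent of the stretch, is a second measure.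

How do C9 and C4, and O2 and C6, stand once the transition state lies behind? Once 50% of the stretch of the path in which the bonds change lies behind, the electronic energy at B3LYP-D3(BJ)/def2-SVP in the gas phase has come to 22.6 kcal/mol above the complex of the two partners; C9-C4 measures 2.07 Å (bond order 0.47), O2-C6 measures 2.11 Å (0.35).

What remains? From the point at 50% of that stretch the energy has 28.0 kcal/mol yet to fall to the minimum at the product end of the path. The step has a reaction energy of -5.4 kcal/mol at B3LYP-D3(BJ)/def2-SVP in the gas phase, in electronic energy, between the minima at the two ends of the path. With the geometries unchanged, a better level, ωB97M-V/def2-TZVP, gives this step a reaction energy of -14.9 kcal/mol.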